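Two starting materials, two ways to join them. The azide `Fc1ccc([N:6]=[N+:2]=[N-:7])cc1` carries the fluorophenyl ring on N6, has N2 in the middle of its nitrogen chain and ends in the terminal nitrogen N7. The alkyne `c1coc([C:8]#[CH:5])n1` carries the oxazole ring on C8, and C5 is the end carbon with the hydrogen on it. Each way closes a new five-membered ring through two new bonds, and in each product N6, N2 and N7 stand in a row with C5 and C8 beside each other in that ring. What differs is which alkyne carbon goes to which nitrogen.

On the substituted carbon at substituted nitrogen path, `Fc1ccc([N:6]=[N+:2]=[N-:7])cc1.c1coc([C:8]#[CH:5])n1>>Fc1ccc(-[n:6]2[n:2][n:7][cH:5][c:8]2-c2ncco2)cc1`, N6-C8 and N7-C5 form, and the oxazole ring ends up on the ring carbon bonded to the nitrogen that holds the aryl group. On the substituted carbon at terminal nitrogen path, `Fc1ccc([N:6]=[N+:2]=[N-:7])cc1.c1coc([C:8]#[CH:5])n1>>Fc1ccc(-[n:6]2[n:2][n:7][c:8](-c3ncco3)[cH:5]2)cc1`, N6-C5 and N7-C8 form, and the oxazole ring ends up on the carbon bonded to N7. Anyone making this ring wants to know where the oxazole lands. Which path has the lower barrier, and by how much? How far apart are the reacting atoms at each transition state, and do the two new bonds keep pace with each other?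

Take the substituted carbon at substituted nitrogen path up to its saddle point, where N6-C8 at the transition state of the substituted carbon at substituted nitrogen path, 2.28 Å, is longer than N7-C5, 2.07 Å. The other path joins the same two molecules with the ends swapped. In its optimised structure, N6-C5 at the transition state of the substituted carbon at terminal nitrogen path, 2.16 Å, is shorter than N7-C8, 2.24 Å.

Now the energies: unless something else is named, barriers are counted from the separated molecules and given in electronic energy, in the gas phase, at ωB97M-V/def2-TZVP//B3LYP-D3(BJ)/def2-SVP. Set against each other, from the substituted carbon at terminal nitrogen path to the substituted carbon at substituted nitrogen path the barrier in electronic energy above the separated molecules at ωB97M-V/def2-TZVP//B3LYP-D3(BJ)/def2-SVP in the gas phase goes down by 1.3 kcal/mol, from 19.4 kcal/mol to 18.1 kcal/mol. On that gap, the substituted carbon at substituted nitrogen path is favoured over the substituted carbon at terminal nitrogen path, of the paths computed.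

What sets the two transition states apart? Start with where they stand on the way from starting materials to product. The transition state is early in both paths. How far have the new bonds come at those points? Here bond orders are Wiberg bond orders in the IAO basis, at B3LYP-D3(BJ)/def2-SVP. The mean share of their change in bond order that the two forming bonds have made at the transition state of the substituted carbon at terminal nitrogen path, 22%, and that at the transition state of the substituted carbon at substituted nitrogen path, 22%, are about the same. Do the two new bonds of a path keep pace with each other? The synchronicity at the transition state of the substituted carbon at terminal nitrogen path, 0.96, is larger than that at the transition state of the substituted carbon at substituted nitrogen path, 0.83. Looking at the pair on the terminal nitrogen path on its own, at the transition state of the substituted carbon at terminal nitrogen path, N6-C5 and N7-C8 are about equally far along.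

And the two finished products, each measured against the starting materials? The reaction energy in electronic energy between the separate, relaxed molecules of the two sides at ωB97M-V/def2-TZVP//B3LYP-D3(BJ)/def2-SVP in the gas phase on the substituted carbon at terminal nitrogen path, -75.7 kcal/mol, is lower than that on the substituted carbon at substituted nitrogen path, -73.3 kcal/mol. For a second reading of the two barriers, the barrier in electronic energy above the separated molecules at B3LYP-D3(BJ)/def2-SVP in the gas phase on the substituted carbon at terminal nitrogen path, 14.3 kcal/mol, is higher than that on the substituted carbon at substituted nitrogen path, 12.2 kcal/mol.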